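Let us start from what stands on the board: `C[C:4]1=[C:2](c2ccoc2)[O:8][C:7](=[O:10])[C:3]1=[O:5]>>C[C:4]([C:2](c1ccoc1)=[O:8])=[C:3]=[O:5].[C-:7]#[O+:10]`. The forecaster pictured C7 and its oxygen O10 leaving the ring as one small diatomic. The step drawn here, read from left to right, is a loss of carbon monoxide from a furan-2,3-dione to an alpha-oxoketene.

We take the drawing slowly, since everything else hangs on it. The ring on the left has five atoms: C2, C4, C3, C7 and O8. C7 carries O10 and sits between O8 and C3, and C3 carries O5. The methyl group stands on C4 and the furan ring on C2. On the right, C3 is the central carbon of the ketene, joined to C4 and O5, and O8 is the carbonyl oxygen of a ketone at C2. Two bonds break, O8-C7 and C7-C3. C3-C4 rises to a double bond, O8-C2 rises to a double bond, and C4-C2 drops to a single bond.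

Before anything else goes on the board, let us hear the reasoning in full. What should the two breaking bonds look like at the top of the pass? The forecaster reasoned that a bond between two carbonyl carbons was already weak. It concluded that C7-C3 should be largely gone at the saddle point. In the forecaster's view O8-C7 was an ester-type acyl bond. The lone pairs on O8 should keep hold of C7 until the fragment was nearly free. The forecaster expected that bond to be the shorter of the two at the saddle point.

Where should the saddle point sit along the path? The forecaster reasoned that losing the small molecule was electronically uphill. It argued that two strong bonds were traded for a new carbon-carbon double bond and the triple bond of the leaving fragment. The saddle point should then lie at the centre of the path, with bonds partly retained.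

And how high should the pass be? The forecaster judged that the methyl group and the furan ring should ease the way by stabilising the ketene and the ketone. It reasoned that decarbonylations of such diones went on mild heating. The barrier would then be one that mild heating could pay for.

Now we turn to the calculation. Unless something else is named, an energy here is an electronic energy at PBE0-D3(BJ)/def2-TZVP on geometries from B3LYP-D3(BJ)/def2-SVP in the gas phase, and a barrier is counted from the reactant at its lowest located minimum. Between the two sides of the drawing we have a reaction energy of 28.7 kcal/mol in electronic energy between the separate, relaxed molecules of the two sides at PBE0-D3(BJ)/def2-TZVP//B3LYP-D3(BJ)/def2-SVP in the gas phase. The climb comes out as a barrier of 40.2 kcal/mol in electronic energy above the reactant at its lowest located minimum at PBE0-D3(BJ)/def2-TZVP//B3LYP-D3(BJ)/def2-SVP in the gas phase. The blind forecast of 32.0 kcal/mol for the barrier in electronic energy above the reactant at its lowest located minimum at PBE0-D3(BJ)/def2-TZVP//B3LYP-D3(BJ)/def2-SVP in the gas phase came out 8.2 kcal/mol too low.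

Next the ruler goes on the carbon-oxygen bond, with O8-C7 at 1.38 Å at the reactant end of the path. Then the transition state shows O8-C7 at 2.14 Å at the transition state. The forecast of 1.65 Å for O8-C7 came out 0.49 Å too short.

We move the ruler along the ring, to C7-C3 at 1.55 Å at the reactant end of the path. Then comes C7-C3 at 2.19 Å at the transition state. The forecast of 2.05 Å for C7-C3 came out 0.14 Å too short, which counts as a hit.

How does the step run between its two ends? The path runs in one stage. By bond order is meant the Wiberg bond order in the IAO basis, by charge the IAO charge, at B3LYP-D3(BJ)/def2-SVP. With that agreed, we can look at how the charge is shared out. The board gets a charge of 0.47 e on C7 at the reactant end of the path and a charge of 0.24 e on C7 at the transition state. Beside them we write a charge of -0.32 e on O8 at the reactant end of the path and a charge of -0.43 e on O8 at the transition state. The board also takes a charge of 0.29 e on C3 at the reactant end of the path and a charge of 0.43 e on C3 at the transition state.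

What about the bonds that stay? Along the carbon chain we write down C3-C4 with a bond order of 1.46 and C4-C2 with a bond order of 1.16. The three bonds to oxygen appear as O8-C2 with a bond order of 1.58, C7-O10 with a bond order of 2.41 and C3-O5 with a bond order of 1.98.

That leaves the two bonds on their way out. The bond order of O8-C7 at the transition state, 0.21, is smaller than that of C7-C3, 0.27. O8-C7 has covered 81% of the way to its product bond order at the transition state. C7-C3 has covered 69% of the way to its product bond order. The guess that O8 would keep hold of C7 is a miss: by bond order, O8-C7 is the further broken of the two. The two breaking bonds have made 75% of their change in bond order on average. The blind forecast that the transition state would be central does not hold: the saddle point is late. On the same geometries the more reliable ωB97M-V/def2-TZVP gives this step a barrier of 33.8 kcal/mol and a reaction energy of +18.0 kcal/mol.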